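I start a drawing like this with the groups on the carbons that have to react, so here is the whole thing: `FC(F)(F)[C:7]([CH:4]=[CH2:2])=[CH2:3].CCC(=O)/[CH:1]=[CH:9]\C>>CCC(=O)[C@@H:1]1[CH2:3][C:7](C(F)(F)F)=[CH:4][CH2:2][C@@H:9]1C`.

As drawn, from left to right, this step is a Diels-Alder reaction.

Partner A is `[CH2:2]=[CH:4][C:7](=[CH2:3])C(F)(F)F`, which bears C2, C3, C4 and C7, and partner B is `C/[CH:9]=[CH:1]\C(=O)CC`, which bears C1 and C9. On partner A, the trifluoromethyl group sits on C7. C7 is joined to C3, a methylene end, and to C4, which carries one hydrogen and is bonded to C2, the other methylene end. So the two ends of this chain, C2 and C3, carry no substituent of their own. On partner B, C1 carries the propanoyl group and C9 carries a methyl group, and these two groups are drawn on the same side of the double bond between those carbons.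

Two bonds form: C2-C9 and C3-C1. So C2 goes to the carbon with the methyl group, and C3 goes to the carbon with the propanoyl group. The product is a six-membered ring. In it, C4-C7 rises to a double bond, while C2-C4, C7-C3 and C9-C1 each drop to a single bond.

That leaves plenty open. How far have the two new bonds come at the transition state, and is one of them further along? Which partner gives electrons to the other? What does it cost to bend each molecule into shape, how high is the climb, and where does the step end?

The calculated transition state is exo, with the propanoyl carbonyl group s-cis to the C9-C1 double bond and the reacting atoms in a ring of six atoms. In that structure the two new bonds span 2.22 Å for C2-C9 and 2.31 Å for C3-C1 at the transition state. For scale, the finished bonds stand at C2-C9 at 1.54 Å at the product end of the path and C3-C1 at 1.54 Å.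

Bond orders give a second reading. The bond orders are of Wiberg's kind, in the IAO basis and the charges are IAO charges, at B3LYP-D3(BJ)/def2-SVP. The saddle point has a bond order of 0.37 for C2-C9 at the transition state and a bond order of 0.31 for C3-C1. C2-C9 and C3-C1 are about equally far along at the transition state. Among the neighbouring bonds, the same structure has a bond order of 1.32 for C4-C7 at the transition state and a bond order of 1.45 for C9-C1. As for its place on the path, the two forming bonds have made 34% of their change in bond order on average, and the saddle point is early. Is there a pause anywhere on the way? Along the path the bonds change in one stage.

Now, who gives electrons? The calculation leaves a net charge of 0.02 e on partner A at the transition state and a net charge of -0.02 e on partner B at the transition state. On the frontier orbitals, the gap from the HOMO of partner A to the LUMO of partner B at B3LYP-D3(BJ)/def2-SVP, 5.7 eV, is larger than the gap from the HOMO of partner B to the LUMO of partner A at B3LYP-D3(BJ)/def2-SVP, 5.1 eV.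

Then comes the price of the step. Unless something else is named, an energy here is an electronic energy at B3LYP-D3(BJ)/def2-TZVP on geometries from B3LYP-D3(BJ)/def2-SVP in the gas phase and a barrier is counted from the separated molecules. The climb comes out as a barrier that comes to 14.4 kcal/mol in electronic energy above the separated molecules at B3LYP-D3(BJ)/def2-TZVP//B3LYP-D3(BJ)/def2-SVP in the gas phase. What does bending the partners cost, and what comes back? The 18.1 kcal/mol of electronic energy to distort partner A, the 10.1 kcal/mol of electronic energy to distort partner B and the electronic interaction energy of -17.0 kcal/mol between them add up to the barrier of 11.2 kcal/mol in electronic energy above the separated molecules at B3LYP-D3(BJ)/def2-SVP in the gas phase.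

And where does the step end? The computed end point is a reaction energy that comes to -39.6 kcal/mol in electronic energy between the separate, relaxed molecules of the two sides at B3LYP-D3(BJ)/def2-TZVP//B3LYP-D3(BJ)/def2-SVP in the gas phase. For steps of this kind the more reliable ωB97M-V/def2-TZVP puts the reaction energy about 10 kcal/mol lower than B3LYP-D3(BJ)/def2-TZVP does, which would make it about -50 kcal/mol for this step. ωB97M-V/def2-TZVP also gives this step a barrier of 17.2 kcal/mol.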